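Look at what sits where. Here is the chain, `Fc1ccccc1[C:3]#[N+:2][S-:7]`: C3 carries the fluorophenyl ring and is joined to N2, N2 carries the formal plus charge, and S7 at the end of the chain carries the formal minus charge. Here is the alkyne, `COC[C:6]#[CH:4]`: C6 carries the methoxymethyl group, and C4 carries only its hydrogen.

Which atom bonds to which? You have two pairings to choose from. In the substituted carbon at carbon path, C3-C6 forms and S7-C4 forms, which gives `COC[c:6]1[c:3](-c2ccccc2F)[n:2][s:7][cH:4]1`. In the substituted carbon at sulfur path, C3-C4 forms and S7-C6 forms, which gives `COC[c:6]1[s:7][n:2][c:3](-c2ccccc2F)[cH:4]1`. Each product is a five-membered ring with sulfur and nitrogen side by side. The two products differ in where the methoxymethyl group stands: on the ring carbon bonded to C3 in one, on the ring carbon bonded to S7 in the other.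

Which way should the reaction go? The forecaster reasoned that the methoxymethyl group would polarise the triple bond only weakly. The forecaster reasoned that S7 would be the nucleophilic end of the chain and C3 the electrophilic end. It expected that C4 would have the larger coefficient in the empty orbital and would be the more open end of the alkyne. The forecaster judged that C3 should therefore pair with C4 and S7 with C6, but it had the orbital rule backwards: on its own premises, the orbitals would match the nucleophilic S7 with C4. The fluorophenyl ring and the methoxymethyl group would stand on adjacent atoms in the rival path, and the forecaster argued that this would come on top of what it took, by the same mistake, for a poor orbital match. The forecaster expected that the substituted carbon at sulfur path would have the lower barrier.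

Now for the energies. What follows is electronic energy at ωB97M-V/def2-TZVP on geometries from B3LYP-D3(BJ)/def2-SVP in the gas phase wherever nothing else is named, with each barrier counted from the separated molecules. The blind forecast that the substituted carbon at sulfur path would have the lower barrier does not hold: the barrier in electronic energy above the separated molecules at ωB97M-V/def2-TZVP//B3LYP-D3(BJ)/def2-SVP in the gas phase on the substituted carbon at sulfur path, 9.1 kcal/mol, and that on the substituted carbon at carbon path, 9.9 kcal/mol, are about the same.

Go on to the transition states, and keep in mind that by bond order is meant the Wiberg bond order in the IAO basis, at B3LYP-D3(BJ)/def2-SVP. Begin with the pairing of C3 with C6. C3-C6 stands at 18% of its change in bond order at the transition state of the substituted carbon at carbon path, and S7-C4 stands at 21% of its change in bond order. How do you read those two percentages against each other? At the transition state of the substituted carbon at carbon path, S7-C4 and C3-C6 are about equally far along. Now take the other fork, where C3 meets C4 and S7 meets C6. C3-C4 stands at 20% of its change in bond order at the transition state of the substituted carbon at sulfur path, and S7-C6 stands at 17% of its change in bond order.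

Return to the two barriers. Can you pick one path from that pair? The barrier in electronic energy above the separated molecules at ωB97M-V/def2-TZVP//B3LYP-D3(BJ)/def2-SVP in the gas phase of the substituted carbon at carbon path and that of the substituted carbon at sulfur path lie 0.8 kcal/mol apart, which counts as about the same. The substituted carbon at sulfur path and the substituted carbon at carbon path lie too close to name a winner.

What separates the two transition states in structure? The two paths are about the same in the mean share of their change in bond order that the two forming bonds have made and the synchronicity, all at the transition state. And where do they stand on the way from reactants to products? The transition state is early in both paths.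

Now go to the other end of the reaction, the two finished rings. The reaction energy in electronic energy between the separate, relaxed molecules of the two sides at ωB97M-V/def2-TZVP//B3LYP-D3(BJ)/def2-SVP in the gas phase on the substituted carbon at carbon path, -87.8 kcal/mol, is higher than that on the substituted carbon at sulfur path, -88.9 kcal/mol.

One last look at the pair of barriers, this time from the method that supplied the geometries. The barrier in electronic energy above the separated molecules at B3LYP-D3(BJ)/def2-SVP in the gas phase on the substituted carbon at sulfur path, 5.5 kcal/mol, and that on the substituted carbon at carbon path, 5.2 kcal/mol, are about the same.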